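The question is how high the barrier of the step `CC[C:1](=[O:8])[C:7](C)(C)[B:2](OC)OC>>CC[C:1]([O:8][B:2](OC)OC)=[C:7](C)C` lies and what its transition state looks like.

The forecaster could see the structures, the bonds that change, the level and the medium; it could see no number of the calculation. In the reactant, B2 is bonded to C7 and carries two methoxy groups. C7 also carries two methyl groups and is bonded to C1, the carbonyl carbon, which bears an ethyl group and the double bond to O8. In the product, B2 is bonded to O8, and C7 and C1 share a double bond. B2-O8 forms and B2-C7 breaks, while C7-C1 rises to a double bond and C1-O8 drops to a single bond. As drawn, from left to right, this step is a 1,3-shift of boron from carbon to oxygen in an alpha-boryl ketone.

The forecaster reasoned that a boron-oxygen bond would be far stronger than a boron-carbon bond. It expected the step to be strongly downhill for that reason. The forecaster pictured B2 bonded at once to C7 and to O8 at the transition state. It expected the two methoxy groups to donate into the empty orbital on boron and to blunt its Lewis acidity, which should raise the barrier somewhat. It reasoned that the two methyl groups on C7 would make the B2-C7 bond easy to loosen, and it expected them to stabilize the developing alkene. It argued that the empty orbital on boron would make the arrangement electronically comfortable. It judged the barrier from the balance of these influences. It expected the transition state to be early because the step should be strongly downhill. It thought that B2-C7 would be only partly stretched at that point, and it expected B2-O8 to stay longer than a normal single bond between boron and oxygen. It expected that distance to be short enough for real bonding all the same.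

Now to the calculation, item by item. For what comes next, here the level is B3LYP-D3(BJ)/def2-SVP in the gas phase, energies are told in electronic energy and a barrier is measured from the reactant at its lowest located minimum, save where something else is named. The energy of the climb is the first item. The step needs a barrier of 26.5 kcal/mol at B3LYP-D3(BJ)/def2-SVP in the gas phase, in electronic energy, above the reactant at its lowest located minimum. The blind forecast of 14.0 kcal/mol for the barrier in electronic energy above the reactant at its lowest located minimum at B3LYP-D3(BJ)/def2-SVP in the gas phase proved 12.5 kcal/mol too low. The energy of the whole step is the next item. The computed balance of the step is a reaction energy of -17.5 kcal/mol at B3LYP-D3(BJ)/def2-SVP in the gas phase, in electronic energy, between the reactant and the product, each at its lowest located minimum. The path has a single stage.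

The geometry of the two bonds that carry the shift comes next. Take the bond that breaks. The optimised reactant has B2-C7 measuring 1.61 Å at the reactant end of the path, and the saddle point has B2-C7 measuring 1.86 Å at the transition state. The forecast of 1.85 Å for B2-C7 proved 0.01 Å too short, which counts as a hit. Take the bond that forms. The product structure has B2-O8 measuring 1.37 Å at the product end of the path, and the saddle point has B2-O8 measuring 1.58 Å at the transition state. The forecast of 1.90 Å for B2-O8 proved 0.32 Å too long.

The electronic side remains. For this part, bond orders are Wiberg bond orders in the IAO basis and charges are IAO charges. The saddle point has B2-O8 with a bond order of 0.65 at the transition state and B2-C7 with a bond order of 0.50. Around C1 stand C7-C1 with a bond order of 1.26 and C1-O8 with a bond order of 1.29. The migrating boron shows 0.48 e on B2 at the reactant end of the path and then 0.53 e on B2 at the transition state. The carbon it leaves shows -0.15 e on C7 at the reactant end of the path and then -0.11 e on C7 at the transition state. The oxygen it reaches shows -0.43 e on O8 at the reactant end of the path and then -0.41 e on O8 at the transition state.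

What share of the change has been made at this point? B2-O8 has covered 59% of the way to its product bond order, and B2-C7 has covered 44% of the way to its product bond order. The two forming and breaking bonds have made 52% of their change in bond order on average, with a synchronicity of 0.85 at the transition state. The blind forecast that the transition state would be early does not hold: the saddle point is central.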